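The azide `COC(=O)[N:7]=[N+:5]=[N-:3]` carries a methoxycarbonyl group directly on N7, N5 is its central nitrogen, and the terminal nitrogen N3 bears no substituent. The ester group is therefore attached at one end of the azide chain only. The alkyne `COC(=O)C[C:9]#[C:1]C` has a methyl group on C1 and a methylene group on C9, and that methylene group carries a second ester. Neither alkyne carbon bears a heteroatom directly, and the two differ only in these substituents.

Each end of the azide can bond to either end of the alkyne, and both pairings close a five-membered ring of three nitrogens and two carbons. The first pairing is drawn as `COC(=O)[N:7]=[N+:5]=[N-:3].COC(=O)C[C:9]#[C:1]C>>COC(=O)C[c:9]1[n:3][n:5][n:7](C(=O)OC)[c:1]1C`. In this path, N7-C1 forms and N3-C9 forms. The ring nitrogen with the ester group then neighbours the ring carbon with the methyl group, and N3 neighbours the carbon with the ester arm. The second pairing is drawn as `COC(=O)[N:7]=[N+:5]=[N-:3].COC(=O)C[C:9]#[C:1]C>>COC(=O)C[c:9]1[n:7](C(=O)OC)[n:5][n:3][c:1]1C`. Here N7-C9 forms and N3-C1 forms, and the ring nitrogen with the ester group neighbours the carbon with the ester arm. In each path two bonds form and none breaks, and the two products are isomers with the same atoms in the ring.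

The forecaster reasoned that the ester on N7 would make the azide electron-poor. It thought that the azide would accept density from the alkyne. The forecaster mistook N7 for the more electrophilic end of the azide and N3 for the more electron-rich end, whereas in an azide the substituted nitrogen is the nucleophilic end and the terminal nitrogen the electrophilic one. It reasoned that the methyl group on C1 would push density toward C9, and that C9 would be the slightly more nucleophilic alkyne carbon. The forecaster thought that the ester on N7 would lie over the methylene arm in path 2 and over the methyl group in path 1. It judged that the methylene arm could rotate its ester away, and that the electronic match it had assumed would outweigh this effect. The forecaster expected that pairing N7 with C9 and N3 with C1 would give path 2 the lower barrier.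

Unless something else is named, barriers are counted from the separated molecules and given in electronic energy, in the gas phase, at ωB97M-V/def2-TZVP//B3LYP-D3(BJ)/def2-SVP. On the two barriers, the blind forecast that path 2 would have the lower barrier does not hold: the barrier in electronic energy above the separated molecules at ωB97M-V/def2-TZVP//B3LYP-D3(BJ)/def2-SVP in the gas phase on path 1, 19.5 kcal/mol, and that on path 2, 18.8 kcal/mol, are about the same. The barrier in electronic energy above the separated molecules at ωB97M-V/def2-TZVP//B3LYP-D3(BJ)/def2-SVP in the gas phase of path 2 and that of path 1 lie 0.7 kcal/mol apart, which counts as about the same, and path 2 and path 1 lie too close to name a winner. For the overall change from the starting molecules to each ring, the reaction energy in electronic energy between the separate, relaxed molecules of the two sides at ωB97M-V/def2-TZVP//B3LYP-D3(BJ)/def2-SVP in the gas phase on path 1, -68.5 kcal/mol, and that on path 2, -68.5 kcal/mol, are about the same.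

The two new bonds are the ones to read at each saddle point. The optimised structure on the first path has N7-C1 at 2.32 Å and N3-C9 at 2.16 Å at the transition state of path 1. Within that structure, N3-C9 at the transition state of path 1, 2.16 Å, is shorter than N7-C1, 2.32 Å. The second path has its own pair, with N7-C9 at 2.25 Å and N3-C1 at 2.12 Å at the transition state of path 2. Within that structure, N3-C1 at the transition state of path 2, 2.12 Å, is shorter than N7-C9, 2.25 Å. The transition state is early in both paths.

The distribution of charge comes next, and the bond orders are of Wiberg's kind, in the IAO basis and the charges are IAO charges, at B3LYP-D3(BJ)/def2-SVP. On the azide side, the two paths are about the same in the charge on N7 and the charge on N3, all at the transition state. The alkyne carbons of the first path carry 0.05 e on C1 at the transition state of path 1 and -0.07 e on C9. Those of the second path carry 0.01 e on C9 at the transition state of path 2 and -0.03 e on C1.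

The method that supplied the geometries yields barriers of its own, and there the barrier in electronic energy above the separated molecules at B3LYP-D3(BJ)/def2-SVP in the gas phase on path 1, 12.7 kcal/mol, is higher than that on path 2, 11.5 kcal/mol.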